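In the drawn reaction, `COC(=O)[C:3]1=[CH:9][C@H:7]2C[C@@](C)(SC)[C@@H:8]1[O:5][C:2]2=O>>COC(=O)[C:3]1=[CH:8][C@](C)(SC)C[CH:7]=[CH:9]1.O=[C:2]=[O:5]`, a methyl ester stands on C3, and C3 is bonded to the bridgehead C8; the ring carbon on the other side of C8 bears a methyl group and a methylthio group. As drawn, from left to right, this step is a retro-Diels-Alder loss of carbon dioxide from the bicyclic adduct of a 2-pyrone and an alkene. The reactant is a bicycle with C7 and C8 as its bridgeheads, each bearing one hydrogen. Three bridges of two atoms join them. The first is the alkene of C3 and C9, in which C9 bears one hydrogen and is bonded to C7. The second is the lactone unit, in which the carbonyl carbon C2 is bonded to C7 and the ring oxygen O5 is bonded to C8. The third is saturated: a methylene group on C7 and the quaternary carbon on C8. Two bonds break, C7-C2 and C8-O5, and both tie the lactone unit to the bridgeheads. C2 and O5 make up the carbon dioxide, in which O5-C2 rises to a double bond beside the carbonyl group of C2. In the carbon framework, C7-C9 rises to a double bond, C3-C8 rises to a double bond, and C9-C3 drops to a single bond. The new product is a six-membered carbocycle with two conjugated ring double bonds. C7 and C8, stereocentres in the reactant, are alkene carbons there, each bearing one hydrogen. One level throughout, B3LYP-D3(BJ)/def2-SVP, geometries and harmonic frequencies included; 298.15 K, an ideal gas at 1 atm; in this class one molecule passes through the saddle point; each barrier is taken from the reactant at its lowest located minimum. To reach a free energy of activation the electronic barrier is corrected for zero-point energy, for thermal enthalpy and, through minus the temperature times its change, for entropy. In electronic energy the barrier is 31.0 kcal/mol, in free energy 27.5 kcal/mol: this step's correction comes to -3.5 kcal/mol. By itself the entropy term is -1.2 kcal/mol: on one molecule's way to the saddle point, translation and nearly all rotation stay as they were. Four in five of 244 counted steps of the class show a correction from -3.5 kcal/mol to -2.6 kcal/mol, median -3.0 kcal/mol; this step's correction lies at the lower end of that range. A margin of 0.5 kcal/mol around the electronic barrier less 3.0 kcal/mol took in at least four in five of these steps: keep it for a further step. Checked on this step itself: 28.0 kcal/mol from the rule, 27.5 kcal/mol from the calculation, a distance of 0.5 kcal/mol, inside the margin.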